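`C[Si](C)(C)C[CH2:1][C:8](=O)[CH:6]=[N+:2]=[N-:4]`

C8 is a carbonyl carbon with two carbon neighbours. One is C1, a methylene carbon; a second methylene joins C1 to the silicon of a trimethylsilyl group. The other is C6, which bears one hydrogen and the diazo unit, with N2 on C6 and N4 at the end of the chain. As drawn, N2 carries a formal plus charge and N4 a formal minus charge. The silicon stands two bonds away from C1 and is bonded to none of the reacting atoms. The step as drawn is `C[Si](C)(C)C[CH2:1][C:8](=O)[CH:6]=[N+:2]=[N-:4]>>C[Si](C)(C)C[CH2:1][CH:6]=[C:8]=O.[N:2]#[N:4]`.

What leaves the molecule? Comparing the two sides, N2 and N4 stand apart on the right as dinitrogen, so C6-N2 breaks. N2-N4, a double bond in the reactant as drawn, is a triple bond in dinitrogen. Neither nitrogen carries a formal charge there, and neither does any atom of the organic product.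

What happens at the carbon left behind? C6 keeps its hydrogen, yet on the right it is bonded to C1, a partner it lacked on the left. C1 has moved across from C8 to its neighbour: C1-C6 forms and C1-C8 breaks. The methylene chain travels intact on C1, and the trimethylsilyl group stays as drawn.

What does C8 become? It keeps its oxygen, and C8-C6 rises to a double bond. C8 now has two neighbours, each joined to it by a double bond, so the product is a ketene, with the hydrogen and the silylated chain both on C6. Two bonds break, one forms and two change order, all within this one step.

How high is the saddle point of this step? No structure was relaxed in a solvent: each number there rests on single points at the gas-phase geometries and is set against the gas phase; energies are electronic, at B3LYP-D3(BJ)/def2-SVP, the barrier counted from the minimum at the reactant end of the path; 0.5 kcal/mol or less counts as about the same. The calculation finds a barrier of 43.4 kcal/mol in the gas phase. The conductor-like model lowers the barrier by 0.7 kcal/mol in acetonitrile and lowers it by 0.4 kcal/mol in toluene: the second counts as about the same as in the gas phase. SMD raises the barrier by 0.1 kcal/mol in acetonitrile and raises it by 0.7 kcal/mol in toluene: the first counts as about the same as in the gas phase. Between the conductor-like model and SMD the barrier differs most for toluene: by 1.1 kcal/mol, SMD's being the higher.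

The charges are IAO charges. The labelled atoms are C1, the methylene carbon that moves; C8, the carbonyl carbon; C6, the diazo carbon; and N2 and N4, the inner and end nitrogens of the diazo unit: at them C1-C6 forms, C1-C8 breaks, C6-N2 breaks, C8-C6 rises to a double bond, and N2-N4 is drawn as a triple bond in the product. Signs aside, the labelled atoms bear 0.33 e less charge at the transition state than at the reactant end of the path. Take 100 steps computed alike whose labelled atoms bear over 0.10 e less charge, signs aside, at the transition state: acetonitrile in the conductor-like model lowers the barrier in 31 of them, leaves it about the same in 35 and raises it in 34; this step is among the 31 with the lower barrier; in SMD acetonitrile leaves this step's barrier about the same. On the same geometries the more reliable ωB97M-V/def2-TZVP gives this step a gas-phase barrier of 33.6 kcal/mol.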